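A: In `C[C:1](C)(O)[C:9](C)(C)[NH:6][CH:5]=O>>C[C:1](C)(O)[CH:5]=O.C[C:9](C)=[NH:6]` the left side is one molecule with two neighbouring fully substituted carbons. C1 carries a hydroxyl group and two methyl groups. C9 carries two methyl groups and N6, and N6 carries one hydrogen and a formyl group whose carbon is C5.

B: And the right side?

A: Two molecules. One holds C1 with its hydroxyl group and its two methyl groups, and C5 now sits on C1 as an aldehyde carbon. The other holds C9 with its two methyl groups, double-bonded to N6, which makes it an imine.

B: So the formyl group moves from N6 to C1. Which bonds change?

A: C1-C5 forms. C1-C9 breaks, N6-C5 breaks, and C9-N6 rises to a double bond. The hydroxyl group and the four methyl groups stay where they are drawn. At the transition state the reacting atoms C1, C9, N6 and C5 form a ring of four atoms.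

B: What would one expect from the structures alone?

A: The forecaster reasoned that C1-C9 would stretch first, as a weak bond between two fully substituted carbons. It expected C1 to bond to the electrophilic carbon C5 next, before N6-C5 let go. The forecaster pictured this as addition to a carbonyl followed by loss of the nitrogen.

B: How would that divide the path?

A: The forecaster inferred two stages along the path: scission of C1-C9 and then transfer of the formyl group, all through one transition state.

B: And where would the saddle point sit?

A: The forecaster argued that the amide cleavage and the imine should develop late. It concluded that the transition state would be late and product-like.

B: The height of the barrier?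

A: The forecaster thought that the four-centre constraint and the lost amide conjugation would set it.

B: Then let us walk the path from the reactant end.

A: Unless something else is named, an energy here is an electronic energy at B3LYP-D3(BJ)/def2-SVP in the gas phase, and a barrier is counted from the minimum at the reactant end of the path. Bond orders are Wiberg bond orders in the IAO basis. The three bonds to watch are C1-C9, C1-C5 and N6-C5. 2% into the stretch of the path in which the bonds change, the electronic energy at B3LYP-D3(BJ)/def2-SVP in the gas phase stands at 37.7 kcal/mol above the minimum at the reactant end of the path; C1-C5 is 2.79 Å long (bond order 0.00), C1-C9 is 1.87 Å long (0.84), N6-C5 is 1.39 Å long (1.14).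

B: Where on the path is the saddle point?

A: The transition state lies at 50% of the stretch of the path in which the bonds change. The blind forecast that the transition state would be late does not hold: judged by how far the bond changes have come, the transition state is central.

B: How high does it stand?

A: The climb to it comes out as an 89.8 kcal/mol barrier in electronic energy above the minimum at the reactant end of the path at B3LYP-D3(BJ)/def2-SVP in the gas phase. Beside it stands a 96.5 kcal/mol barrier in electronic energy above the minimum at the reactant end of the path at ωB97M-V/def2-TZVP//B3LYP-D3(BJ)/def2-SVP in the gas phase. The blind forecast of 58.0 kcal/mol for the barrier in electronic energy above the minimum at the reactant end of the path at B3LYP-D3(BJ)/def2-SVP in the gas phase was 31.8 kcal/mol too low.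

B: Which bond stands furthest along at that saddle point?

A: At the transition state, C1-C9 is further along than C1-C5. At the transition state, C1-C9 is further along than N6-C5.

B: And do the bonds move as one, or one after the other?

A: Along the path N6-C5 lags behind C1-C9. C1-C9 is half changed at 37% of the stretch of the path in which the bonds change, and N6-C5 is half changed at 58% of that stretch.

B: What about the new bond, C1-C5?

A: C1-C5 is half changed at 53% of that stretch. Now the sequence of C1-C5 and N6-C5. The blind forecast that C1-C5 would change before N6-C5 along the path stays open: the calculation does not settle it.

B: And the course of the path as a whole?

A: The forecast that the path would run in two stages does not hold: along the path the bonds change in one stage.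

B: What is left to look at beyond the saddle point?

A: The same three bonds, once more. 98% into the stretch of the path in which the bonds change, the electronic energy at B3LYP-D3(BJ)/def2-SVP in the gas phase stands at 42.6 kcal/mol above the minimum at the reactant end of the path; C1-C5 is 1.60 Å long (bond order 0.89), C1-C9 is 3.04 Å long (0.00), N6-C5 is 2.24 Å long (0.14). At 98% of that stretch the path is not yet at its end: the energy there lies 19.4 kcal/mol above the minimum at the product end of the path. The calculation finds a 23.2 kcal/mol reaction energy in electronic energy between the minima at the two ends of the path at B3LYP-D3(BJ)/def2-SVP in the gas phase.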